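In `Fc1cc(F)cc([C@@H:5]2C[CH:4]=[CH:3][CH:2]=[CH:8]2)c1>>Fc1cc(F)cc([C:5]2=[CH:8][CH:2]=[CH:3][CH2:4]C2)c1`, the bond H5-C4 has to form and the bond H5-C5 has to break. As drawn, from left to right, this step is a [1,5]-sigmatropic hydrogen shift.

The reactant is a cyclohexadiene: a six-membered carbon ring with two conjugated double bonds, C3-C4 and C8-C2, joined through the single bond C2-C3. The ends of this diene are C4 and C8. C8 is bonded directly to C5, whereas C4 is bonded to an unlabelled methylene group, which is bonded to C5 in turn. C5 is the one ring carbon with a substituent. It carries H5, an aryl group and two ring bonds, one to C8 and one to the methylene group, and it is drawn with a defined configuration. The aryl group is a phenyl ring with two fluorine atoms, both meta to its bond to C5. C2, C3, C4 and C8 each bear one hydrogen atom and no substituent.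

H5-C5 breaks and H5-C4 forms. The chain of atoms between these two ends runs C5, C8, C2, C3, C4, and the bonds along it change in alternation. C5-C8 rises to a double bond. C8-C2 drops to a single bond. C2-C3 rises to a double bond. C3-C4 drops to a single bond. The unlabelled methylene group keeps its two hydrogen atoms and its two ring bonds.

The product holds a new conjugated diene made of the double bonds C5-C8 and C2-C3. C5 now bears the aryl group and is a diene end. C4 now bears the former H5 beside its own hydrogen atom, as a new methylene group of the ring.

On geometries from B3LYP-D3(BJ)/def2-SVP throughout: electronic energies in the gas phase, with barriers from the reactant at its lowest located minimum. This step's barrier is 40.8 kcal/mol at M06-2X/def2-TZVP and 41.2 kcal/mol at ωB97M-V/def2-TZVP: it moves by +0.4 kcal/mol. Its class, 502 steps computed alike, has a median of +0.2 kcal/mol for that change, with eight of ten from -0.4 kcal/mol to +1.0 kcal/mol: this step lies inside that span. The class's median move, +0.2 kcal/mol, is small: what counts on a next step of this class computed alike is the allowance: the barrier at M06-2X/def2-TZVP with the median added came within 0.8 kcal/mol of the barrier at ωB97M-V/def2-TZVP in eight of ten or more of these steps. For this step too the sum came within the allowance: 41.0 kcal/mol, 0.2 kcal/mol from its barrier at ωB97M-V/def2-TZVP.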